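`CN1[CH2:3][CH:1]=[CH:8][CH2:6]1>>Cn1[cH:3][cH:1][cH:8][cH:6]1.[H][H]`

`CN1[CH2:3][CH:1]=[C:8](C2OCCO2)[CH2:6]1>>Cn1[cH:3][cH:1][c:8](C2OCCO2)[cH:6]1.[H][H]`

Read from left to right, both reactions drawn here are of one class: each is a loss of dihydrogen from a five-membered ring (a 1,4-elimination across the ring).

Same in both: a ring with a methyl on nitrogen, running nitrogen, C3, C1, C8, C6 and back to nitrogen. C1-C8 is the ring's double bond as drawn, and C3 and C6 are the two methylene carbons flanking the nitrogen. C3 carries H3, C6 carries H6. For the hydrogen member and the 1,3-dioxolan-2-yl member alike, the H3-C3 and C6-H6 bonds break and the new bond H3-H6 forms. Inside the ring, C3-C1 and C8-C6 each rise to a double bond, and C1-C8 drops to a single bond. Nitrogen and its methyl stay out of the drawn bond changes.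

The one thing that differs is the group on C8. The hydrogen member has a plain hydrogen there. The 1,3-dioxolan-2-yl member has a saturated ring of three carbons and two oxygens, joined to C8 through the carbon between those oxygens. Note for later: C8 carries neither of the breaking bonds, but it is bonded directly to C6, which puts the group next to a reacting atom. The products are dihydrogen and a pyrrole ring with the methyl on nitrogen, bearing at C8 whichever group the member started with.

The numbers compared are electronic energies at B3LYP-D3(BJ)/def2-SVP; which barrier is the lower is said only for gaps over 1.0 kcal/mol; a barrier means, for both members, the height above the reactant at its lowest located minimum; one set of geometries, from the gas phase, serves both media.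

In the gas phase, the hydrogen member has a barrier of 45.2 kcal/mol and the 1,3-dioxolan-2-yl member one of 46.6 kcal/mol; the gap is 1.4 kcal/mol, and the lower barrier is the hydrogen member's.

In a conductor-like polarizable continuum model of toluene the calculation gives 44.5 kcal/mol for the hydrogen member and 45.5 kcal/mol for the 1,3-dioxolan-2-yl member; at 1.0 kcal/mol apart the two are too close to call.

The barriers move by -0.7 kcal/mol for the hydrogen member and by -1.1 kcal/mol for the 1,3-dioxolan-2-yl member between the gas phase and the conductor-like model of toluene: the gap (the 1,3-dioxolan-2-yl member's barrier less the hydrogen member's) goes from +1.4 kcal/mol to +1.0 kcal/mol and so moves by 0.4 kcal/mol.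

Across 213 counted pairs of 178 reactions in this class, barriers move by 0.4 kcal/mol in the median, gaps by 0.1 kcal/mol, each taken without its sign; in eight of ten pairs the gap moves by 0.1 kcal/mol at most; counted over the 60 pairs whose gap is called in the gas phase: the same order in the conductor-like model of toluene in 53, the other order in none, too close to call in 7; this pair is among those counted.

With a further pair of the class in view, the gap in the conductor-like model of toluene is usually found within 0.1 kcal/mol of the gap in the gas phase; against a gap's 0.1 kcal/mol, a barrier's own median move is 0.4 kcal/mol: twice as much or more; how true the continuum model is lies outside these numbers.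

Here the gap moves by 0.4 kcal/mol and so lies beyond the 0.1 kcal/mol that eight of ten keep; the hydrogen member has the lower barrier in the gas phase; in the conductor-like model of toluene the two are too close to call.

How often such an estimate holds was counted on some computed cases of the class; for further cases it may hold less often.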